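`C[CH:8](O)[CH:6](C(N)[C:7](N)=[O:1])[OH:2]`

The ring of this step exists at its saddle point: six reacting atoms, C6, C8, C7, O1, H2 and O2, in the reaction `C[CH:8](O)[CH:6](C(N)[C:7](N)=[O:1])[OH:2]>>C[CH:8](O)[C:7](N)(C(N)[CH:6]=[O:2])[OH:1]`. The steps of one class all share one pattern of changing bonds between the same elements; in this step a carbon-carbon bond forms, a hydrogen-oxygen bond forms, a carbon-carbon bond breaks, a hydrogen-oxygen bond breaks, a carbon-oxygen single bond becomes a double bond and a carbon-oxygen double bond becomes a single bond; the members are steps that start from one molecule, taken from two public data sets and computed anew. In the steps of one class the same bonds change and the same ones share an atom; the members have at most 10 non-hydrogen atoms.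

What is the starting molecule? It is an open chain of five carbons, with a methyl group at one end and a primary amide at the other.

Which groups sit at the reacting atoms? C8 bears the methyl group, a hydroxyl group and one hydrogen. Its neighbour C6 bears one hydrogen and the hydroxyl group whose oxygen is O2 and whose hydrogen is H2. Next to C6 stands an unlabelled carbon with an amino group and one hydrogen, and this carbon links C6 to C7. C7 is the amide carbon: it bears a second amino group and a double bond to O1.

Which bonds change among the carbons? C6-C8 breaks and C8-C7 forms. C6 and C7, the atoms that exchange C8, are the two neighbours of the unlabelled carbon.

And at the oxygens? O2-H2 breaks and O1-H2 forms. C6-O2 rises to a double bond, and C7-O1 drops to a single bond.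

What is new in the product? C6 is now an aldehyde carbon at the end of the chain. C7 now bears an amino group and a hydroxyl group on one carbon, with C8 and the unlabelled carbon as its two carbon neighbours.

Both barriers count from the minimum at the reactant end of the path, at B3LYP-D3(BJ)/def2-SVP, with geometries and harmonic frequencies of that level, as an ideal gas at 298.15 K and 1 atm; in this class one molecule passes through the saddle point. Zero-point energy, thermal enthalpy and entropy all change on the way up; the first two changes, and minus the temperature times the third, make the electronic barrier a free energy of activation. -2.4 kcal/mol: that is the correction of this step, whose barrier is 72.4 kcal/mol in electronic energy and 70.0 kcal/mol in free energy. Four in five of 162 counted steps of the class show a correction from -4.0 kcal/mol to -1.5 kcal/mol, median -2.6 kcal/mol; this step's correction lies inside that range. On a further step of the class take 2.6 kcal/mol off the electronic barrier and keep a margin of 1.4 kcal/mol: that held in at least four of five counted steps. Here: 69.8 kcal/mol with the median correction, 70.0 kcal/mol by the calculation: 0.2 kcal/mol apart, inside the margin.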